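The starting material `C[c:6]1[n:8][c:4](N)[c:1](O)[nH]1` is a five-membered ring with two nitrogens and three carbons. C6 carries the methyl group and sits between the ring nitrogen that bears a hydrogen and the other ring nitrogen, N8. C1 carries the hydroxyl group and is bonded to that same hydrogen-bearing nitrogen and to C4. C4 carries the amino group and is bonded to N8. In the product `CC12N=C(N)C1(O)N2` every ring bond of the starting material is still there, and one bond has been added across the ring.

That new bond is C1-C6, which forms between two carbons that are not neighbours in the starting ring. With it the skeleton becomes bicyclic as drawn: a three-membered ring and a four-membered ring that share the new bond. The one double bond left in the product is drawn between the amino-bearing carbon and N8.

The forecaster reasoned that the flat, delocalised ring would have to give up its delocalisation for two small fused rings. It reasoned that the hydroxyl and amino groups should steady the starting ring more than the product, so that the barrier would be pushed up. From a product expected to lie high in energy, the forecaster concluded that the transition state would be late. The forecaster thought that the relocation of the double bond would go along with the closing of the single new bond, so that the path would run in one stage.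

Now to the path itself, followed from the reactant end. Two conventions come before any value: energies are given in electronic energy at B3LYP-D3(BJ)/def2-SVP in the gas phase, unless something else is named, and a barrier is counted from the minimum at the reactant end of the path, and by bond order is meant the Wiberg bond order in the IAO basis.

The thing to watch is the distance between the methyl-bearing and the hydroxyl-bearing carbon. In the calculation, at 4% of the stretch of the path in which the bonds change the electronic energy at B3LYP-D3(BJ)/def2-SVP in the gas phase is 89.3 kcal/mol above the minimum at the reactant end of the path, with C1-C6 at 2.16 Å (bond order 0.16).

Where does the top of the path lie? As located on the computed path, the transition state comes at 33% of the stretch of the path in which the bonds change. On its position: the blind forecast that the transition state would be late does not hold: judged by how far the bond changes have come, the transition state is central.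

How high is that top? The path's own level yields a barrier in electronic energy above the minimum at the reactant end of the path at B3LYP-D3(BJ)/def2-SVP in the gas phase that comes to 93.6 kcal/mol. A single-point energy on the same geometries shows a barrier in electronic energy above the minimum at the reactant end of the path at ωB97M-V/def2-TZVP//B3LYP-D3(BJ)/def2-SVP in the gas phase that comes to 89.7 kcal/mol. As for the height, the blind forecast of 78.0 kcal/mol for the barrier in electronic energy above the minimum at the reactant end of the path at B3LYP-D3(BJ)/def2-SVP in the gas phase lies 15.6 kcal/mol under the calculated value.

What remains is the product end, where the same pair of carbons is again the place to look. There, at 100% of the stretch of the path in which the bonds change the electronic energy at B3LYP-D3(BJ)/def2-SVP in the gas phase is 78.1 kcal/mol above the minimum at the reactant end of the path, with C1-C6 at 1.47 Å (bond order 0.89).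

The blind forecast that the path would run in one stage holds: the path has a single stage.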